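`c1ccc([N+:1](=[CH2:6])[O-:3])cc1.N#CC[CH:7]=[CH2:8]>>N#CC[C@H:7]1[CH2:6][N:1](c2ccccc2)[O:3][CH2:8]1`

`CC[N+:1](=[CH2:6])[O-:3].N#CC[CH:7]=[CH2:8]>>CC[N:1]1[CH2:6][C@@H:7](CC#N)[CH2:8][O:3]1`

Each of the two reactions drawn here, read from left to right, is a 1,3-dipolar cycloaddition of a nitrone to an alkene.

The single change between the two structures is the group on N1: a phenyl ring in the phenyl member, an ethyl group in the ethyl member. Everything else in the two drawings is alike. Each nitrone is a chain of three atoms: C6, a methylene carbon double-bonded to N1; N1, which carries the formal plus charge; and O3, which carries the formal minus charge. The partner in both reactions is one terminal alkene, with C7 double-bonded to C8; C7 bears a cyanomethyl group and C8 is the methylene end. Two bonds form, C6-C7 and O3-C8, and no bond breaks as drawn. C6-N1 drops to a single bond, and C7-C8 drops to a single bond. The varied group sits directly on N1, the middle atom of the nitrone, which loses its double bond to C6 and stands next to C6 and O3, the atoms that take the new bonds. The bond from N1 to the group itself stays in place. The products are saturated five-membered rings, isoxazolidines, running N1, C6, C7, C8, O3. Each has an uncharged N1 carrying its phenyl or ethyl group, and the cyanomethyl group on C7.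

Each structure is the one optimised in the gas phase, with the solvent model added by a single-point calculation; electronic energy and the level B3LYP-D3(BJ)/def2-SVP apply to every barrier here; a barrier means, for both members, the height above the separated molecules; gaps of 1.0 kcal/mol or less are left uncalled. The members are compared by their exo transition states, and the endo ones are left out. In the gas phase the calculation gives 3.7 kcal/mol for the phenyl member and 8.3 kcal/mol for the ethyl member; the phenyl member's is the lower by 4.6 kcal/mol. The phenyl member's barrier stands at 6.8 kcal/mol and the ethyl member's at 11.4 kcal/mol in a conductor-like polarizable continuum model of acetonitrile; the gap is 4.6 kcal/mol, and the lower barrier is the phenyl member's. The barriers move by +3.1 kcal/mol for the phenyl member and by +3.1 kcal/mol for the ethyl member between the gas phase and the conductor-like model of acetonitrile; the gap, the ethyl member's barrier less the phenyl member's, stays at +4.6 kcal/mol: unchanged to the tenth. For the 161 pairs counted in this class, which 208 reactions make up, the same change of medium moves a barrier by 2.9 kcal/mol in the median and a pair's gap by 0.4 kcal/mol, sizes without sign; eight of ten gaps move by 1.0 kcal/mol or less; among the 97 pairs with a called gap in the gas phase the order is the same in the conductor-like model of acetonitrile for 78, the other way round for 2 and too close to call for 17; this pair is one of those counted. As for a further pair of this class, the estimate of the gap in the conductor-like model of acetonitrile is the gap in the gas phase, to within 1.0 kcal/mol in eight cases of ten; against a gap's 0.4 kcal/mol, a barrier's own median move is 2.9 kcal/mol: twice as much or more; what is counted is what the change of medium does to a pair's gap, not the error of the continuum model. Here the gap moves by 0.0 kcal/mol, which is within the allowance of 1.0 kcal/mol; the pair's order holds: the phenyl member has the lower barrier in the gas phase and in the conductor-like model of acetonitrile.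

How often such an estimate holds was counted on some computed cases of the class; for further cases it may hold less often.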